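The bonds to be made and broken can be read from the labelled reaction `C[Si:6](C)(C)[N:5](c1cccc(C#N)c1)[CH:9]=[O:3]>>C[Si:6](C)(C)[O:3]/[CH:9]=[N:5]/c1cccc(C#N)c1`. The step drawn here, read from left to right, is a 1,3-shift of a silyl group from nitrogen to oxygen. One bond forms, Si6-O3, and one breaks, Si6-N5. N5-C9 rises to a double bond, and C9-O3 drops to a single bond. The reactant is a neutral formamide in which N5 carries three groups: the trimethylsilyl group through Si6, the formyl carbon C9 and a benzene ring. C9 bears one hydrogen and is doubly bonded to O3, and O3 has no further neighbour. Si6 bears three methyl groups in addition to N5, which gives it four single bonds. The six-membered benzene ring carries a cyano group meta to N5. Along the reacting chain, Si6 is bonded to N5, N5 to C9 and C9 to O3, and two atoms, N5 and C9, separate the silicon from O3. The methyl groups, the benzene ring and the cyano group stand on both sides of the reaction as drawn, and none of their bonds changes. No atom is gained or lost, and neither side carries a formal charge, so the product is an isomer of the reactant. That product is a silyl imidate: Si6 now bears O3 in place of N5, O3 links Si6 to C9, and N5 bears the benzene ring and a double bond to C9, across which O3 and the ring are drawn trans. Barriers from the reactant at its lowest located minimum, in electronic energy, in the gas phase, on geometries optimised at B3LYP-D3(BJ)/def2-SVP. Between B3LYP-D3(BJ)/def2-SVP and ωB97M-V/def2-TZVP this step's barrier moves by -1.5 kcal/mol: from 20.0 kcal/mol to 18.5 kcal/mol. Over 77 steps of the class, computed alike, that change has a median of -2.1 kcal/mol; its middle eight tenths run from -3.8 kcal/mol to -1.5 kcal/mol: this step lies at the upper edge of that span. For a next step of this class computed alike: add the class's median to the barrier at B3LYP-D3(BJ)/def2-SVP and allow for 1.7 kcal/mol: so near the sum came to the barrier at ωB97M-V/def2-TZVP in eight of ten or more of these steps. Tried on this step: 17.9 kcal/mol expected, 18.5 kcal/mol found at ωB97M-V/def2-TZVP: off by 0.6 kcal/mol, inside the allowance.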